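What exactly changes between the two sides of this reaction, atom by atom?

Let us start with the groups in the drawing, `COC(=O)[C:5]1=[C:2](OC(C)=O)[C@H:7]2[CH:9]=[CH:10][C@@H:11]1[CH2:1][CH2:3]2>>COC(=O)[c:5]1[c:2](OC(C)=O)[cH:7][cH:9][cH:10][cH:11]1.[CH2:1]=[CH2:3]`: the atoms that lose a bond are the ring carbons C7 and C11 and the methylene carbons C3 and C1, and C7 has C2 beside it, which carries the acetoxy group, while C11 has C5 beside it, which carries the methyl ester group.

The step drawn here, read from left to right, is a retro-Diels-Alder loss of an alkene from a bicyclooctadiene to an arene.

Now take the reactant in full. It is a single bicyclic molecule in which three bridges of two carbons each join C7 and C11, and each of these two bridgehead carbons carries one hydrogen and is a stereocentre as drawn. One bridge is the pair C2 and C5, joined by a double bond. The second is the pair C9 and C10, also joined by a double bond, with one hydrogen on each carbon. The third is the saturated pair C3 and C1.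

The product side holds two separate molecules. One is a benzene ring with its two groups on the neighbouring carbons C2 and C5, and with hydrogen on C7, C9, C10 and C11. The other is ethene, built from C1 and C3.

Two bonds break: C7-C3 and C11-C1. C1-C3 rises to a double bond. C7-C2, C7-C9, C5-C11 and C11-C10 are single bonds in the reactant and gain double-bond character as bonds of the benzene ring. C2-C5 and C10-C9, drawn double in the reactant, become bonds of that same ring.

The geometries come from B3LYP-D3(BJ)/def2-SVP and stay the same at both levels; the energies are electronic, in the gas phase; by reaction energy is meant the difference between the separate, relaxed molecules of the two sides.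

The reaction energy of this step is -5.7 kcal/mol at B3LYP/def2-SVP, 1.9 kcal/mol at B3LYP-D3(BJ)/def2-SVP; the shift is +7.6 kcal/mol; the reaction energy's sign turns between the two levels.

Among the 149 steps counted for this class, the median shift is +8.0 kcal/mol, with eight of ten between +7.2 kcal/mol and +9.4 kcal/mol; this step, one of those counted, lies inside that span.

As to a further step of the class, the reaction energy at B3LYP-D3(BJ)/def2-SVP is estimated as the one at B3LYP/def2-SVP plus 8.0 kcal/mol, usually to within 1.4 kcal/mol, as far as that span reaches from the median; the margin tells how well the one level can stand in for the other in this class, not how accurate either is.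

On this step: -5.7 kcal/mol plus 8.0 kcal/mol gives 2.3 kcal/mol; at B3LYP-D3(BJ)/def2-SVP the calculation gives 1.9 kcal/mol; 0.4 kcal/mol apart, inside the margin.

How often such an estimate holds was counted on some computed cases of the class; for further cases it may hold less often.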